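Start at the reactant end of the path, with two molecules and nothing taken on trust. The step as drawn is `COC(=O)[C:2](C)=[N+:9]=[N-:4].CO[C:1]#[C:6]C>>COC(=O)[C@@:2]1(C)[N:9]=[N:4][C:1](OC)=[C:6]1C`.

As drawn, from left to right, this step is a 1,3-dipolar cycloaddition of a diazo compound to an alkyne.

In `COC(=O)[C:2](C)=[N+:9]=[N-:4]` the carbon C2 carries an ester group and a methyl group and is joined by a double bond to the central nitrogen N9, which bears the positive formal charge; the terminal nitrogen N4 bears the negative one. In `CO[C:1]#[C:6]C` a triple bond joins C1, which carries the methoxy group, to C6, which carries a methyl group.

What does the drawing itself demand? Two bonds form, C2-C6 and N4-C1. A ring of five atoms closes through C2, N9, N4, C1 and C6, as in `COC(=O)[C@@:2]1(C)[N:9]=[N:4][C:1](OC)=[C:6]1C`. There C2 is a saturated carbon holding the ester group and its methyl group, C2-N9 is drawn single, N9-N4 double and C6-C1 double, and the methoxy group stays on C1.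

A drawing holds no energies. The terms of each number need fixing. The level is B3LYP-D3(BJ)/def2-SVP in the gas phase, the energies are given in electronic energy and a barrier is counted from the complex of the two partners, unless something else is named. Bond orders are Wiberg bond orders in the IAO basis and charges are IAO charges.

How far apart do C2 and C6 stand near the start of the stretch, and N4 and C1? Once 4% of the stretch of the path in which the bonds change lies behind, the electronic energy at B3LYP-D3(BJ)/def2-SVP in the gas phase has come to 18.1 kcal/mol above the complex of the two partners; C2-C6 measures 2.64 Å (bond order 0.06), N4-C1 measures 2.57 Å (0.07).

How high is the barrier on this path? The calculation gives a 24.6 kcal/mol barrier at B3LYP-D3(BJ)/def2-SVP in the gas phase, in electronic energy, above the complex of the two partners, and beside it stands a 26.6 kcal/mol barrier at ωB97M-V/def2-TZVP//B3LYP-D3(BJ)/def2-SVP in the gas phase, in electronic energy, above the complex of the two partners.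

Where along the stretch does the transition state lie? 30% of the stretch of the path in which the bonds change lies before the transition state.

And judged by the bonds, how far have the changes come at that point? Judged by how far the bond changes have come at the transition state, 25% on average (under 40% early, over 60% late), the transition state is early; the per cent of the stretch says where it lies on the way, which is another measure.

At the transition state the reacting atoms form a ring of five atoms, and the ester group on C2 is s-trans, its carbonyl oxygen on the side of its bond to C2 away from C2-N9. Along the path the bonds change in one stage.

What do C2-C6 and N4-C1 measure near the close of the stretch? Once 99% of the stretch of the path in which the bonds change lies behind, the electronic energy at B3LYP-D3(BJ)/def2-SVP in the gas phase has come to 37.5 kcal/mol below the complex of the two partners; C2-C6 measures 1.57 Å (bond order 0.95), N4-C1 measures 1.53 Å (1.00).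

The path goes on beyond the point at 99% of that stretch: the energy there is still 9.4 kcal/mol above the minimum at the product end of the path. The calculation assigns the step a reaction energy of -46.9 kcal/mol at B3LYP-D3(BJ)/def2-SVP in the gas phase, in electronic energy, between the minima at the two ends of the path.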